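A: One bond has to be made and one broken in `Fc1ccccc1/[N:7]=[CH:2]/[C:5]1=[C:8]([CH3:4])CCC1>>Fc1ccccc1[NH:7]/[CH:2]=[C:5]1/CCC[C:8]1=[CH2:4]`: H4-N7 forms and H4-C4 breaks.

B: H4 starts on the methyl carbon C4 and ends on N7. What links those two atoms in the reactant?

A: A chain of alternating bonds. C4 is bonded to C8, C8 is double-bonded to C5, C5 is bonded to C2, and C2 is double-bonded to N7. The carbocycle in the reactant has five ring atoms, and the nitrogen also carries the fluorophenyl group.

B: Do the double bonds have to move along that chain as well?

A: Yes, as drawn. C4-C8 rises to a double bond, and C5-C2 rises to a double bond. C8-C5 drops to a single bond, and C2-N7 drops to a single bond.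

B: What class of step is this?

A: The step drawn here, read from left to right, is a [1,5] sigmatropic shift of hydrogen from a methyl group, cis to the imine carbon and facing the lone pair of nitrogen, to the nitrogen of a 1-azadiene, giving a dienamine.

B: Then three things are open. How high is the barrier? From which point on the energy profile is it counted? What becomes of the number when the geometries stay and the level of theory changes?

A: We need a convention for the count. Unless something else is named, barriers are counted from the reactant at its lowest located minimum and given in electronic energy, in the gas phase, at ωB97M-V/def2-TZVP//B3LYP-D3(BJ)/def2-SVP. For this saddle point, the calculation gives a 32.3 kcal/mol barrier in electronic energy above the reactant at its lowest located minimum at ωB97M-V/def2-TZVP//B3LYP-D3(BJ)/def2-SVP in the gas phase.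

B: Is that the only place to start counting from? The path has a minimum of its own at the reactant end.

A: That minimum is a separate starting point. The same saddle point stands at a 29.4 kcal/mol barrier in electronic energy above the minimum at the reactant end of the path at ωB97M-V/def2-TZVP//B3LYP-D3(BJ)/def2-SVP in the gas phase.

B: Now keep the structures and vary the level. What does each one give?

A: The barrier in electronic energy above the reactant at its lowest located minimum in the gas phase, always with the saddle point and the minima on both sides as optimised at B3LYP-D3(BJ)/def2-SVP, comes to 28.1 kcal/mol at B3LYP-D3(BJ)/def2-SVP, 32.0 kcal/mol at B3LYP-D3(BJ)/6-31G(d), 31.4 kcal/mol at ωB97X-D/6-311+G(d,p), 29.3 kcal/mol at ωB97X-D/def2-SVP and 32.3 kcal/mol at ωB97M-V/def2-TZVP.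

B: Take the level of the geometries as the reference. What is the shift for the other basis set with the same functional?

A: With B3LYP-D3(BJ)/def2-SVP as the reference, B3LYP-D3(BJ)/6-31G(d)//B3LYP-D3(BJ)/def2-SVP gives a barrier, counted from the reactant at its lowest located minimum, that is 3.9 kcal/mol higher, in electronic energy in the gas phase.

B: And for the two remaining shifts, the ones with the other functional?

A: With B3LYP-D3(BJ)/def2-SVP as the reference, ωB97X-D/6-311+G(d,p)//B3LYP-D3(BJ)/def2-SVP gives a barrier, counted from the reactant at its lowest located minimum, that is 3.3 kcal/mol higher, in electronic energy in the gas phase. Beside it, with B3LYP-D3(BJ)/def2-SVP as the reference, ωB97X-D/def2-SVP//B3LYP-D3(BJ)/def2-SVP gives a barrier, counted from the reactant at its lowest located minimum, that is 1.2 kcal/mol higher, in electronic energy in the gas phase.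

B: Where does the step lead?

A: It ends at the dienamine `[CH2:4]=[C:8]1CCC/[C:5]1=[CH:2]/[NH:7]c1ccccc1F`, with H4 on the nitrogen. The step shows a reaction energy of 1.1 kcal/mol in electronic energy between the minima at the two ends of the path at B3LYP-D3(BJ)/def2-SVP in the gas phase. It also shows a reaction energy of 2.5 kcal/mol in electronic energy between the minima at the two ends of the path at ωB97M-V/def2-TZVP//B3LYP-D3(BJ)/def2-SVP in the gas phase.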